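Which bonds must you make and break, atom label by atom label, in `C[C:3]#[N+:7][CH2-:4].CS[C:8](C)=[CH2:2]>>CS[C@:8]1(C)[C:3](C)=[N:7][CH2:4][CH2:2]1`? The step drawn here, read from left to right, is a 1,3-dipolar cycloaddition of a nitrile ylide to an alkene. C3-C8 forms and C4-C2 forms: you have two new bonds on the product side. What is gone? No bond breaks, and C8-C2 drops to a single bond. Now, what are the molecules? On the left you have the nitrile ylide, a chain with a carbon-nitrogen triple bond: C3 carries a methyl group, N7 bears the formal positive charge, and C4, a methylene end, bears the formal negative charge. Its partner is an alkene: C2 is a methylene end, and C8 carries a methyl group and a methylthio group. On the right you have one neutral five-membered ring with one nitrogen in it and a carbon-nitrogen double bond. And C8? It is a stereocentre in the product, drawn as one enantiomer.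

One set of geometries, optimised at B3LYP-D3(BJ)/def2-SVP, serves both levels; all energies are electronic energies in the gas phase; a reaction energy is the difference between the separate, relaxed molecules of the two sides. For this step the calculation gives a reaction energy of -74.7 kcal/mol at M06-2X/def2-TZVP and of -78.6 kcal/mol at ωB97M-V/def2-TZVP: the reaction energy shifts by -3.9 kcal/mol. For this class (262 counted steps), the shift has a median of -3.8 kcal/mol, eight of ten from -4.3 kcal/mol to -3.4 kcal/mol; this step is among those counted and lies inside that span. As to a further step of the class, the reaction energy at ωB97M-V/def2-TZVP is estimated as the one at M06-2X/def2-TZVP less 3.8 kcal/mol, allowing 0.5 kcal/mol, as far as that span reaches from the median; it is the shift's spread that the margin measures: how near either level comes to the true value is another matter. For this step the rule yields -74.7 kcal/mol less 3.8 kcal/mol, that is -78.5 kcal/mol; at ωB97M-V/def2-TZVP the calculation gives -78.6 kcal/mol; 0.1 kcal/mol apart, inside the margin.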